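`C[c:2]1[n:11][n:3][cH:6][n:9][n:5]1.O=C(C(F)(F)F)[CH:7]=[CH2:10]`

Structures first. The ring `C[c:2]1[n:11][n:3][cH:6][n:9][n:5]1` has six atoms: C2 with a methyl group, C6 with a hydrogen, and four nitrogens, N3, N5, N9 and N11. The alkene has a bare methylene end, C10, and the group that varies stands on C7: trifluoroacetyl in `[CH2:10]=[CH:7]C(=O)C(F)(F)F`, cyclopropyl in `[CH2:10]=[CH:7]C1CC1`. Two bonds form, C2-C7 and C6-C10. C7-C10 drops to a single bond, and N5-N9 and N11-N3 each rise to a double bond. The varied group therefore sits directly on an atom that gains a bond.

The forecaster reasoned that a ring this rich in nitrogen would be strongly electron-poor. It expected the ring to react best with an alkene able to push electron density into it. The cyclopropyl group should act as a mild donor, and the alkene carrying it should be well matched to the ring. The trifluoroacetyl group should do the reverse and pull density out of the alkene, and that electronic mismatch would dominate. The forecaster expected the cyclopropyl member to have the lower barrier by a clear gap.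

The level is ωB97M-V/def2-TZVP//B3LYP-D3(BJ)/def2-SVP in the gas phase and the energies are given in electronic energy, unless something else is named; a barrier is counted from the separated molecules. As to the ordering of the two members, the blind forecast that the cyclopropyl member would have the lower barrier holds: the barrier in electronic energy above the separated molecules at ωB97M-V/def2-TZVP//B3LYP-D3(BJ)/def2-SVP in the gas phase for the cyclopropyl member, 14.2 kcal/mol, is lower than that for the trifluoroacetyl member, 15.3 kcal/mol. The blind forecast of 5.0 kcal/mol for the gap by which the cyclopropyl member would lie below the other, both barriers taken in electronic energy above the separated molecules at ωB97M-V/def2-TZVP//B3LYP-D3(BJ)/def2-SVP in the gas phase, came out 3.9 kcal/mol too large. In the calculation, the barrier in electronic energy above the separated molecules at ωB97M-V/def2-TZVP//B3LYP-D3(BJ)/def2-SVP in the gas phase of the trifluoroacetyl member lies 1.1 kcal/mol above that of the cyclopropyl member.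

Now the transition states. The group stands on C7. The bonds to ask about are C2-C7, at that carbon, and then C6-C10, at the methylene end. On the trifluoroacetyl side, C2-C7 at the transition state of the trifluoroacetyl member, 2.28 Å, is longer than C6-C10, 2.01 Å. On the cyclopropyl side, C6-C10 at the transition state of the cyclopropyl member, 2.04 Å, is shorter than C2-C7, 2.29 Å.

Next, how far the bonds have come. The bond orders are of Wiberg's kind, in the IAO basis, at B3LYP-D3(BJ)/def2-SVP. Setting the two optimised structures side by side, the two members are about the same in the C2-C7 distance, the mean share of their change in bond order that the two forming bonds have made and the synchronicity, all at the transition state. As for the position on the path, the transition state is early in both members.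

At the product end of the step, the reaction energy in electronic energy between the separate, relaxed molecules of the two sides at ωB97M-V/def2-TZVP//B3LYP-D3(BJ)/def2-SVP in the gas phase for the cyclopropyl member, -25.9 kcal/mol, is lower than that for the trifluoroacetyl member, -21.0 kcal/mol. Turning back to the two barriers, the barrier in electronic energy above the separated molecules at B3LYP-D3(BJ)/def2-SVP in the gas phase for the cyclopropyl member, 10.0 kcal/mol, and that for the trifluoroacetyl member, 10.5 kcal/mol, are about the same.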